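Faced with `OC[c:6]1[n:2][n:5][cH:9][n:8][n:3]1.COC(=O)[CH:10]=[C:11](C)C>>COC(=O)[C@H:10]1[C@@:6]2(CO)[N:2]=[N:5][C@H:9]([N:8]=[N:3]2)[C:11]1(C)C`, the forecaster thought of the ring as a four-atom component that would react through C6 and C9, with the alkene C10-C11 as its two-atom partner. The step drawn here, read from left to right, is a Diels-Alder reaction of an azine with an alkene or allene. Partner A is `OC[c:6]1[n:2][n:5][cH:9][n:8][n:3]1`, which bears N2, N3, N5, C6, N8 and C9, and partner B is `COC(=O)[CH:10]=[C:11](C)C`, which bears C10 and C11. C6 carries the hydroxymethyl group and C9 a hydrogen, while C10 carries the ester group and C11 two methyl groups. Two bonds form, C6-C10 and C9-C11, so the two alkene carbons come to bridge C6 and C9 in the product.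

The forecaster reasoned that the ring would draw electrons from the alkene. The forecaster argued that the ester on C10 should pull density away, and that the two methyl groups on C11 should push only some of it back. The forecaster also expected a cost from the fully substituted C11 meeting the ring and from the hydroxymethyl group on C6 standing next to the incoming ester carbon. The forecaster concluded that these factors should raise the barrier. For the geometry, the forecaster mistakenly reasoned that C11 would carry the greater share of the alkene's donating orbital, which is in fact larger on C10, and so concluded that C9-C11 should be the more advanced bond. C6-C10 was expected to trail, because on that mistaken premise C10 should be the poorer donor and because the hydroxymethyl and ester groups would stand in each other's way there. The forecaster inferred that the expected barrier and an exergonic step should put the transition state in a central position.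

How high is the pass, and what does the saddle point look like? Unless something else is named, an energy here is a free energy (low modes after Grimme, 1 atm) at ωB97M-V/def2-TZVP on geometries from B3LYP-D3(BJ)/def2-SVP in the gas phase and a barrier is counted from the complex of the two partners. The optimised saddle point has a single imaginary frequency of 446i cm-1. Crossing it costs a 25.1 kcal/mol barrier in free energy (low modes after Grimme, 1 atm) above the complex of the two partners at ωB97M-V/def2-TZVP//B3LYP-D3(BJ)/def2-SVP in the gas phase. The blind forecast of 31.0 kcal/mol for the barrier in free energy (low modes after Grimme, 1 atm) above the complex of the two partners at ωB97M-V/def2-TZVP//B3LYP-D3(BJ)/def2-SVP in the gas phase came out 5.9 kcal/mol too high. The step then ends with a -7.4 kcal/mol reaction energy in free energy (low modes after Grimme, 1 atm) between the minima at the two ends of the path at ωB97M-V/def2-TZVP//B3LYP-D3(BJ)/def2-SVP in the gas phase.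

Which orbitals face each other across the two partners? The calculation assigns partner A the HOMO of partner A at -6.9 eV at B3LYP-D3(BJ)/def2-SVP and the LUMO of partner A at -3.4 eV at B3LYP-D3(BJ)/def2-SVP. Partner B has the HOMO of partner B at -7.1 eV at B3LYP-D3(BJ)/def2-SVP and the LUMO of partner B at -1.1 eV at B3LYP-D3(BJ)/def2-SVP. The gap from the HOMO of partner B to the LUMO of partner A at B3LYP-D3(BJ)/def2-SVP, 3.7 eV, is smaller than the gap from the HOMO of partner A to the LUMO of partner B at B3LYP-D3(BJ)/def2-SVP, 5.8 eV. Bond orders are Wiberg bond orders in the IAO basis and charges are IAO charges, at B3LYP-D3(BJ)/def2-SVP. Charge moves between the partners on the way to the saddle point: partner B has given up 0.14 e of charge at the transition state, and partner A has taken up 0.14 e of charge at the transition state.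

Now the two new bonds, one at a time. The optimised structure has C9-C11 measuring 2.13 Å at the transition state. The forecast of 2.20 Å for C9-C11 came out 0.07 Å too long, which counts as a hit. At the ester-bearing carbon the computed geometry has C6-C10 measuring 2.12 Å. The forecast of 2.35 Å for C6-C10 came out 0.23 Å too long. For comparison, the new bonds stand with C6-C10 measuring 1.57 Å at the product end of the path and C9-C11 measuring 1.58 Å.

How far has each change gone at the saddle point? The two forming bonds show a C6-C10 bond order of 0.40 at the transition state and a C9-C11 bond order of 0.38. Along the path C10-C11 drops to a single bond. The saddle point has a C10-C11 bond order of 1.35. N2-N5 and N3-N8 rise to double bonds in the product. In the computed structure these two stand with an N2-N5 bond order of 1.61 at the transition state and an N3-N8 bond order of 1.63. The four carbon-nitrogen bonds of the ring each drop to a single bond in the product. Around C6 the structure has a C6-N2 bond order of 1.19 at the transition state and a C6-N3 bond order of 1.19. Around C9 it has an N5-C9 bond order of 1.23 and an N8-C9 bond order of 1.22.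

Along the path the bonds change in one stage, and along the path C6-C10 and C9-C11 change together. C6-C10 and C9-C11 are about equally far along at the transition state. In terms of progress, C6-C10 stands at 44% of its change in bond order at the transition state, and C9-C11 stands at 42% of its change in bond order. The two forming bonds have made 43% of their change in bond order on average. The blind forecast that the transition state would be central holds: the saddle point is central.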